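How high is the barrier of this step, and which of the several numbers one can quote is "the barrier"?

Start with the drawing: `CC(C)C[CH2:5][C:7](=O)[CH:1]=[N+:6]=[N-:2]>>CC(C)C[CH2:5][CH:1]=[C:7]=O.[N:6]#[N:2]`. The carbonyl carbon C7 has two carbon neighbours: C5, a methylene group at the head of a branched alkyl chain, and C1, which bears one hydrogen and the diazo group made of N6 and N2. C5 has to move across. The C5-C7 bond breaks, the C5-C1 bond forms and the C1-N6 bond breaks. C7-C1 rises to a double bond, which leaves a ketene, and N6-N2 rises to a triple bond as the two nitrogen atoms depart as dinitrogen.

From these structures the forecaster reasoned that dinitrogen would leave while C5 migrates, in one concerted event. It reasoned that the carbon-nitrogen bond should resist breaking and that the conjugation between the diazo carbon and the carbonyl would have to be disrupted. The forecaster also judged a primary alkyl group to be a poorer migrator than hydrogen or aryl. It expected energy to be released overall, because dinitrogen should be an exceptionally stable molecule.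

One convention for all that comes: what follows is electronic energy at ωB97M-V/def2-TZVP on geometries from B3LYP-D3(BJ)/def2-SVP in the gas phase wherever nothing else is named, with each barrier counted from the reactant at its lowest located minimum. The calculation finds a 34.2 kcal/mol barrier in electronic energy above the reactant at its lowest located minimum at ωB97M-V/def2-TZVP//B3LYP-D3(BJ)/def2-SVP in the gas phase. For the height of this climb, the blind forecast of 31.0 kcal/mol for the barrier in electronic energy above the reactant at its lowest located minimum at ωB97M-V/def2-TZVP//B3LYP-D3(BJ)/def2-SVP in the gas phase lies 3.2 kcal/mol under the calculated value. Between the two ends of the step lies a -32.4 kcal/mol reaction energy in electronic energy between the separate, relaxed molecules of the two sides at ωB97M-V/def2-TZVP//B3LYP-D3(BJ)/def2-SVP in the gas phase. The blind forecast of -21.0 kcal/mol for the reaction energy in electronic energy between the separate, relaxed molecules of the two sides at ωB97M-V/def2-TZVP//B3LYP-D3(BJ)/def2-SVP in the gas phase lies 11.4 kcal/mol over the calculated value.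

Now keep the saddle point and change the kind of energy. With zero-point energy included, the same step has a 31.0 kcal/mol barrier in electronic energy with zero-point energy above the reactant at its lowest located minimum at ωB97M-V/def2-TZVP//B3LYP-D3(BJ)/def2-SVP in the gas phase. The enthalpy of activation is the enthalpy difference between saddle point and reactant, which takes in the zero-point energy and the thermal energy of both at the chosen temperature. For this quantity the calculation has a 31.4 kcal/mol barrier in enthalpy above the reactant at its lowest located minimum at ωB97M-V/def2-TZVP//B3LYP-D3(BJ)/def2-SVP in the gas phase. Moving on to free energy, we reach a 30.9 kcal/mol barrier in free energy (harmonic, 1 atm) above the reactant at its lowest located minimum at ωB97M-V/def2-TZVP//B3LYP-D3(BJ)/def2-SVP in the gas phase. Treating the low modes differently yields a 30.7 kcal/mol barrier in free energy (low modes after Grimme, 1 atm) above the reactant at its lowest located minimum at ωB97M-V/def2-TZVP//B3LYP-D3(BJ)/def2-SVP in the gas phase. A change of standard state then brings a 30.9 kcal/mol barrier in free energy (harmonic, 1 M) above the reactant at its lowest located minimum at ωB97M-V/def2-TZVP//B3LYP-D3(BJ)/def2-SVP in the gas phase and a 30.7 kcal/mol barrier in free energy (low modes after Grimme, 1 M) above the reactant at its lowest located minimum at ωB97M-V/def2-TZVP//B3LYP-D3(BJ)/def2-SVP in the gas phase.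

The other axis is the level of theory, with the structures left untouched: on the geometries optimised at B3LYP-D3(BJ)/def2-SVP, the saddle point's and those of the minima on both sides, the barrier in electronic energy above the reactant at its lowest located minimum in the gas phase comes to 43.1 kcal/mol at B3LYP-D3(BJ)/def2-SVP, 38.0 kcal/mol at B3LYP-D3(BJ)/def2-TZVP, 40.0 kcal/mol at M06-2X/6-31G(d), 39.4 kcal/mol at ωB97X-D/def2-TZVP and 34.2 kcal/mol at ωB97M-V/def2-TZVP. Each of these can be set beside the level of the geometry itself. Set against B3LYP-D3(BJ)/def2-SVP, B3LYP-D3(BJ)/def2-TZVP//B3LYP-D3(BJ)/def2-SVP lowers the barrier, counted from the reactant at its lowest located minimum, by 5.1 kcal/mol, both in electronic energy in the gas phase. Set against B3LYP-D3(BJ)/def2-SVP, M06-2X/6-31G(d)//B3LYP-D3(BJ)/def2-SVP lowers the barrier, counted from the reactant at its lowest located minimum, by 3.1 kcal/mol, both in electronic energy in the gas phase. Finally, set against B3LYP-D3(BJ)/def2-SVP, ωB97X-D/def2-TZVP//B3LYP-D3(BJ)/def2-SVP lowers the barrier, counted from the reactant at its lowest located minimum, by 3.7 kcal/mol, both in electronic energy in the gas phase.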